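`C[C@H:6]1[O:3][CH:8]=[C:4]1F`

Good morning, everyone; take a look at the four-membered ring on the board. Its atoms are O3, C8, C4 and C6, joined in that order and closed back to O3. What sits on them? A methyl group and a hydrogen sit on C6, and that makes C6 the one stereocentre as drawn. A fluorine sits on C4, right next to C6, and C8 carries a hydrogen. O3 is the ring oxygen, bonded to both C6 and C8, and the ring double bond joins C8 to C4. Here is the reaction as drawn: `C[C@H:6]1[O:3][CH:8]=[C:4]1F>>C/[CH:6]=[C:4](\F)[CH:8]=[O:3]`. As drawn, from left to right, this step is a four-electron ring opening of a 2H-oxete.

Now compare the two sides, atom by atom. What has become of the ring? It is gone: the right-hand side is an open chain, with the methyl group still on C6, the fluorine still on C4, and an aldehyde group at C8. Which bonds does that take? O3-C6 breaks, and it is the one bond that breaks. O3-C8 rises to a double bond. C4-C6 rises to a double bond as well. C8-C4 drops to a single bond. So four bonds change, and you can follow the path through the one that breaks.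

Two conventions come ahead of any number. Unless something else is named, an energy here is an electronic energy at B3LYP-D3(BJ)/def2-SVP in the gas phase, and a barrier is counted from the minimum at the reactant end of the path. Also, the bond orders are of Wiberg's kind, in the IAO basis.

Now walk the path with your eye on O3-C6. Where does this bond stand at the opening of the stretch? At 1% of the stretch of the path in which the bonds change the electronic energy at B3LYP-D3(BJ)/def2-SVP in the gas phase is 11.7 kcal/mol above the minimum at the reactant end of the path, with O3-C6 at 1.62 Å (bond order 0.85).

Where does the transition state lie? The transition state lies at 47% of the stretch of the path in which the bonds change. How high is it? The calculation puts the climb at a barrier of 24.2 kcal/mol in electronic energy above the minimum at the reactant end of the path at B3LYP-D3(BJ)/def2-SVP in the gas phase. Next to it stands a barrier of 27.4 kcal/mol in electronic energy above the minimum at the reactant end of the path at ωB97M-V/def2-TZVP//B3LYP-D3(BJ)/def2-SVP in the gas phase.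

How far have the bond changes come at that saddle point? Judged by how far the bond changes have come, the transition state is central. And in how many stages do they change? Along the path the bonds change in one stage. At what place on the stretch does the breaking bond reach the midpoint of its change? O3-C6 reaches half of its change at 52% of the stretch of the path in which the bonds change.

Stay with O3-C6 and read it once more, on the far side of the saddle. At 73% of the stretch of the path in which the bonds change the electronic energy at B3LYP-D3(BJ)/def2-SVP in the gas phase is 17.7 kcal/mol above the minimum at the reactant end of the path, with O3-C6 at 2.15 Å (bond order 0.25). At 73% of that stretch the path is not yet at its end: the energy there lies 51.9 kcal/mol above the minimum at the product end of the path. For the step as drawn, the calculation gives a -34.2 kcal/mol reaction energy in electronic energy between the minima at the two ends of the path at B3LYP-D3(BJ)/def2-SVP in the gas phase.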